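`C[C:1]#[N+:3][O-:6].CC/[CH:7]=[CH:2]/[N+](=O)[O-]`

Two bonds have to be made here: C1-C7 forms and O6-C2 forms. Nothing is marked as breaking. The partners are `C[C:1]#[N+:3][O-:6]`, which carries a methyl group on C1 and a formal negative charge on O6, and `CC/[CH:7]=[CH:2]/[N+](=O)[O-]`, in which C7 bears the ethyl group and C2 bears the nitro group. In the drawing, C1-N3 drops to a double bond and C7-C2 drops to a single bond. C1 is joined to C7 and O6 to C2, so a ring closes, and the product is `CC[C@@H:7]1[C:1](C)=[N:3][O:6][C@H:2]1[N+](=O)[O-]`, with the ethyl and nitro groups on neighbouring ring carbons.

At the saddle point the reacting atoms C1, N3, O6, C2 and C7 form a ring of five atoms. That structure, and the minima on both sides of it, were optimised at B3LYP-D3(BJ)/def2-SVP in the gas phase. Every other level named below is a single point on those same structures.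

As somebody who wants to use such a number, I have plain questions. How high is the climb from the two separate molecules to this saddle point? What does each of the other levels make of it? How many kilocalories lie between one quoted barrier and another for the very same step?

A word on conventions comes before any energy: unless something else is named, an energy here is an electronic energy at B3LYP-D3(BJ)/def2-SVP in the gas phase, and a barrier is counted from the separated molecules. At the geometry's own level the calculation finds a barrier of 8.9 kcal/mol in electronic energy above the separated molecules at B3LYP-D3(BJ)/def2-SVP in the gas phase. The first of the two single points yields a barrier of 14.5 kcal/mol in electronic energy above the separated molecules at B3LYP/6-31G(d)//B3LYP-D3(BJ)/def2-SVP in the gas phase. The second single point returns a barrier of 7.4 kcal/mol in electronic energy above the separated molecules at B3LYP-D3(BJ)/6-31G(d)//B3LYP-D3(BJ)/def2-SVP in the gas phase.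

Now the energy of the whole step, closed ring against starting molecules. The geometry's own level has a reaction energy in electronic energy between the separate, relaxed molecules of the two sides at B3LYP-D3(BJ)/def2-SVP in the gas phase that comes to -41.6 kcal/mol. Next comes a reaction energy in electronic energy between the separate, relaxed molecules of the two sides at B3LYP/6-31G(d)//B3LYP-D3(BJ)/def2-SVP in the gas phase that comes to -38.2 kcal/mol. The third level has a reaction energy in electronic energy between the separate, relaxed molecules of the two sides at B3LYP-D3(BJ)/6-31G(d)//B3LYP-D3(BJ)/def2-SVP in the gas phase that comes to -45.1 kcal/mol.

What remains is the difference of each single-point barrier from that of the geometry's own level. Going from B3LYP-D3(BJ)/def2-SVP to B3LYP/6-31G(d)//B3LYP-D3(BJ)/def2-SVP, in electronic energy in the gas phase, raises the barrier, counted from the separated molecules, by 5.6 kcal/mol. Going from B3LYP-D3(BJ)/def2-SVP to B3LYP-D3(BJ)/6-31G(d)//B3LYP-D3(BJ)/def2-SVP, in electronic energy in the gas phase, lowers the barrier, counted from the separated molecules, by 1.4 kcal/mol.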